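`C[Si](C)(C)O[C:2]1=[CH:4][C@@H:8](C)[S:9](=O)(=O)[CH2:6]1>>C[Si](C)(C)O[C:2](/[CH:4]=[CH:8]/C)=[CH2:6].O=[S:9]=O`

`C[C@H:8]1[CH:4]=[C:2](C2CCCC2)[CH2:6][S:9]1(=O)=O>>C/[CH:8]=[CH:4]/[C:2](C1CCCC1)=[CH2:6].O=[S:9]=O`

Each of the two reactions drawn here, read from left to right, is a cheletropic loss of sulfur dioxide from a 3-sulfolene to a diene.

The trimethylsiloxy member and the cyclopentyl member share one core. Each reactant is a five-membered ring of four carbons and one sulfur, and the sulfur carries two oxygens. Going round the ring from S9, we meet C6, a plain methylene, then C2, then C4, then C8, which bears a methyl group and is bonded back to S9. C2 and C4 share the ring double bond. Two bonds break, C8-S9 and C6-S9, and S9 leaves with both its oxygens. The four ring carbons stay joined as an open chain. In that chain C8-C4 rises to a double bond, C2-C6 rises to a double bond, and C4-C2 drops to a single bond. The one change is the group on C2: the trimethylsiloxy member has a trimethylsiloxy group there, bound through oxygen, and the cyclopentyl member has a cyclopentyl ring, bound through one of its carbons. C2 keeps all its neighbours and stands next to C6, one of the two carbons that part from S9. The products are sulfur dioxide and an open-chain diene, with a methylene end at C6, the methyl group still on C8, and the C8-C4 double bond drawn trans.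

Both members' barriers are counted from the reactant at its lowest located minimum; both levels use one set of geometries, optimised at B3LYP-D3(BJ)/def2-SVP; the kind of energy and the medium stay the same throughout: electronic energy, in the gas phase; which barrier is the lower is said only for gaps over 1.0 kcal/mol.

At M06-2X/def2-TZVP the barrier is 27.6 kcal/mol for the trimethylsiloxy member and 31.3 kcal/mol for the cyclopentyl member; the trimethylsiloxy member's is the lower by 3.7 kcal/mol.

At ωB97M-V/def2-TZVP, the trimethylsiloxy member has a barrier of 29.4 kcal/mol and the cyclopentyl member one of 33.3 kcal/mol: the trimethylsiloxy member has the lower barrier, by 3.9 kcal/mol.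

Between M06-2X/def2-TZVP and ωB97M-V/def2-TZVP the two barriers move by +1.8 kcal/mol (the trimethylsiloxy member) and +2.0 kcal/mol (the cyclopentyl member); the cyclopentyl member's barrier less the trimethylsiloxy member's makes a gap of +3.7 kcal/mol before the change and of +3.9 kcal/mol after, a move of 0.2 kcal/mol.

For the 438 pairs counted in this class, which 294 reactions make up, by size, the median move is 2.1 kcal/mol for a barrier and 0.2 kcal/mol for a gap, and eight gaps of ten move by 0.4 kcal/mol or less; where the gap is called at M06-2X/def2-TZVP, in 280 pairs, the order holds at ωB97M-V/def2-TZVP in 267, turns in none and is too close to call in 13; this pair is one of those counted.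

If a further pair of this class is in question, the gap at M06-2X/def2-TZVP stands for the gap at ωB97M-V/def2-TZVP, give or take 0.4 kcal/mol in eight cases of ten; a barrier by itself moves by 2.1 kcal/mol in the median, at least twice as far as a gap (0.2 kcal/mol); these numbers are on the change of level alone, not on how true either level is.

Here the gap moves by 0.2 kcal/mol, which is within the allowance of 0.4 kcal/mol; the trimethylsiloxy member has the lower barrier at M06-2X/def2-TZVP and at ωB97M-V/def2-TZVP alike: the order holds.

How often such an estimate holds was counted on some computed cases of the class; for further cases it may hold less often.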